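Bonds to make and break in `CC(=O)c1ccc([C@@H:9]2[CH:8]=[CH:4][CH2:6][N:7]=[N:5]2)cc1>>CC(=O)c1ccc(/[CH:9]=[CH:8]/[CH:4]=[CH2:6])cc1.[N:7]#[N:5]`: C9-N5 and C6-N7 break, and no bond forms between atoms that start apart.

As drawn, from left to right, this step is a retro-Diels-Alder loss of dinitrogen from a 3,6-dihydropyridazine to a diene.

Note to self: start with the reactant, `CC(=O)c1ccc([C@@H:9]2[CH:8]=[CH:4][CH2:6][N:7]=[N:5]2)cc1`. Walk its ring by the labels: C9, C8, C4, C6, N7, N5, and back to C9. That makes six ring atoms, four carbons and two nitrogens. The ring holds one carbon-carbon double bond, between C8 and C4, and one nitrogen-nitrogen double bond, between N7 and N5. The two bonds that go are the ones tying the nitrogen pair to the two ends of the carbon chain, C9-N5 on one side and C6-N7 on the other.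

Now the rest of the bookkeeping. With those two bonds gone, the ring is gone too, and the four carbons stand as an open chain in the order C9, C8, C4, C6. That chain is the diene `CC(=O)c1ccc(/[CH:9]=[CH:8]/[CH:4]=[CH2:6])cc1`. C9-C8 rises to a double bond. C4-C6 rises to a double bond. C8-C4 drops to a single bond. The nitrogen pair comes off as dinitrogen, `[N:7]#[N:5]`, and N7-N5 rises to a triple bond. Check the count: two bonds break, three gain order, one drops, and these six are all the bonds of the ring as drawn.

Next, what the reacting atoms carry. The two chain ends are different. C9 bears one hydrogen and a phenyl ring, and that phenyl ring has an acetyl group para to C9. C9 is also a stereocentre in the reactant, drawn with one configuration. In the diene it is an alkene carbon still holding its hydrogen and the phenyl ring, and the double bond between C9 and C8 is drawn trans. C6 bears two hydrogens and no other group: a methylene in the ring, and a terminal methylene in the diene. C8 and C4, next to those ends, bear one hydrogen each. N5 and N7 bear no hydrogen and no group. The phenyl ring and the acetyl group are drawn the same on both sides of the arrow.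

Counted from the minimum at the reactant end of the path, the energies are electronic, at B3LYP-D3(BJ)/def2-SVP in the gas phase; how far a bond has come is measured by the share made of its change in Wiberg bond order from end to end of the path.

The step has a barrier of 5.5 kcal/mol and a reaction energy of -37.2 kcal/mol.

The saddle point has C9-N5 at 1.92 Å (bond order 0.54) and C6-N7 at 1.67 Å (bond order 0.72).

On the mean the two breaking bonds have come 33% of their way at the saddle point; the 274 steps of its class computed alike show a median of 38%, eight of ten between 35% and 41%: this step lies under the lower end of that span.

These steps split at their median reaction energy, -31.5 kcal/mol: the more downhill half has its saddle points at a median of 38%, the other half at 39%: within a point of each other: in this class the two halves do not part; this step is of the more downhill half.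

From class to class: of the 87 classes computed alike, the third whose median reaction energies are the most downhill (-107.9 kcal/mol to -31.5 kcal/mol) has its classes' saddle points at a median of 27%, the middle third 39%, the third at the uphill end (-9.5 kcal/mol to +39.7 kcal/mol) 51%; this step's class, at -31.5 kcal/mol, is of the first third; for related steps textbooks know this direction, the more downhill the earlier the saddle point, as the Hammond postulate.

Within 3 points of the median of this step's class: there lie eight of ten or more of its steps, and so much a next step of the class has to allow for.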